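`CCC(=O)[C@@:9]1(CC)[CH2:8][C:6](=O)[O:7]1>>CCC(=O)[C:9](CC)=[O:7].O=[C:6]=[CH2:8]`

`CC[C@@:9]1(c2cc(F)cc(F)c2)[CH2:8][C:6](=O)[O:7]1>>CC[C:9](c1cc(F)cc(F)c1)=[O:7].O=[C:6]=[CH2:8]`

The two reactions drawn here belong to one class: read from left to right, each is a [2+2] cycloreversion of a beta-lactone to a ketene and a carbonyl compound.

What stays the same in both reactions is the ring and the way it comes apart. Each starting material is a lactone built on a four-membered ring, with an ethyl group on the quaternary ring carbon. The ring reads alike in the propanoyl member and the 3,5-difluorophenyl member: C9 is bonded to the methylene carbon C8, C8 to the carbonyl carbon C6, C6 to the ring oxygen O7, and O7 back to C9. Two bonds break, C8-C9 and O7-C6. C8-C6 rises to a double bond, and C9-O7 rises to a double bond. C6 keeps its carbonyl oxygen, and C9 keeps its ethyl group.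

The one group that differs sits directly on C9, a reacting atom and one end of the breaking bond C8-C9. In the propanoyl member it is a ketone side chain, joined to C9 through its carbonyl carbon and ending in an ethyl group. In the 3,5-difluorophenyl member it is a benzene ring with two fluorine atoms, joined to C9 through a ring carbon.

Both reactions give ketene, made up of C8, C6 and the oxygen on C6. The other product holds C9 and O7. The propanoyl member gives a diketone with its two carbonyl groups side by side, and the 3,5-difluorophenyl member gives an aryl ethyl ketone.

Two barriers that lie 1.0 kcal/mol or less apart count as too close to call; the level B3LYP-D3(BJ)/def2-SVP and the gas phase apply to every barrier here; the two barriers have the same kind of zero: the reactant at its lowest located minimum; the geometries come from B3LYP-D3(BJ)/def2-SVP for both kinds of energy, the harmonic frequencies from the same level; a zero-point-corrected energy holds the electronic energy and the zero-point energy of the harmonic vibrations.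

The barriers in electronic energy are 52.6 kcal/mol for the propanoyl member and 49.1 kcal/mol for the 3,5-difluorophenyl member; between the two lies a gap of 3.5 kcal/mol, the 3,5-difluorophenyl member being the lower.

The propanoyl member comes to a barrier of 49.8 kcal/mol in the zero-point-corrected energy, the 3,5-difluorophenyl member to one of 46.3 kcal/mol: the two lie 3.5 kcal/mol apart, and the 3,5-difluorophenyl member has the lower barrier.

With the change of the kind of energy the propanoyl member's barrier moves by -2.8 kcal/mol and the 3,5-difluorophenyl member's by -2.8 kcal/mol: taken as the 3,5-difluorophenyl member's barrier less the propanoyl member's, the gap is -3.5 kcal/mol before the change and after, the same to the tenth.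

Taking the counted pairs of the class together, 170 pairs of 138 reactions, the median size of a barrier's move is 3.0 kcal/mol, that of a gap's move 0.2 kcal/mol; 0.5 kcal/mol or less is the move of eight gaps in ten; 129 of the pairs have a gap that is called in electronic energy: in the zero-point-corrected energy the order is kept in 124 of these, turned round in none and too close to call in 5; this pair is one of those counted.

Turning to a further pair of the class, the gap in electronic energy carries over to the zero-point-corrected energy as it is, within 0.5 kcal/mol in eight cases of ten; a barrier by itself moves by 3.0 kcal/mol in the median, at least twice as far as a gap (0.2 kcal/mol); what is counted is what the change of the kind of energy does to a pair's gap, not the error of the harmonic treatment.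

This pair's own move of the gap, 0.0 kcal/mol, lies within the 0.5 kcal/mol that covers eight cases of ten; the pair's order holds: the 3,5-difluorophenyl member has the lower barrier in electronic energy and in the zero-point-corrected energy.

How often such an estimate holds was counted on some computed cases of the class; for further cases it may hold less often.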